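`C[CH2:4][OH:1].CC(C)(c1ncco1)[CH:5]=[O:3]`

Read the drawing and trust nothing beyond it. C4 carries a methyl group, the oxygen O1 and the hydrogen H4, and O1 carries H1. C5 is the carbonyl carbon of the aldehyde, doubly bonded to O3, and beside it stands a quaternary carbon with two methyl groups and an oxazole ring. The reaction as drawn is `C[CH2:4][OH:1].CC(C)(c1ncco1)[CH:5]=[O:3]>>C[CH:4]=[O:1].CC(C)(c1ncco1)[CH2:5][OH:3]`. The step drawn here, read from left to right, is an uncatalysed transfer of two hydrogens from an alcohol to a carbonyl group. H4 passes from C4 to C5 and H1 passes from O1 to O3, so H4-C5 and H1-O3 form while H4-C4 and O1-H1 break. C4-O1 rises to a double bond and C5-O3 drops to a single bond.

The forecaster reasoned that a free hydride or a free proton would be too costly with no metal or acid present. It concluded that both transfers should be coupled in one cyclic arrangement of O1, C4, H4, C5, O3 and H1, and that the path should run in one stage. The forecaster expected the exchange to be close to thermoneutral, so the transition state should be central. The forecaster expected a contact of H1 with O3 in the complex of the partners, so H1-O3 should change before O1-H1. The forecaster judged the shift of H4 between two carbons with little charge stabilization expensive, and it expected that shift to govern the barrier.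

Now to the calculation. Unless something else is named, an energy here is an electronic energy at B3LYP-D3(BJ)/def2-SVP in the gas phase and a barrier is counted from the complex of the two partners. Charges are IAO charges and bond orders are Wiberg bond orders in the IAO basis.

How far is H4 from C5, and H1 from O3, at the opening point of the path? Once 3% of the stretch of the path in which the bonds change lies behind, the electronic energy at B3LYP-D3(BJ)/def2-SVP in the gas phase has come to 10.6 kcal/mol above the complex of the two partners; H4-C5 measures 1.88 Å (bond order 0.06), H1-O3 measures 1.71 Å (0.09), H4-C4 measures 1.11 Å (0.87), O1-H1 measures 0.98 Å (0.79).

Where, exactly, is the saddle point along this stretch? The transition state lies at 48% of the stretch of the path in which the bonds change.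

How high does the saddle stand above the complex? The calculation gives a barrier of 31.1 kcal/mol at ωB97M-V/def2-TZVP//B3LYP-D3(BJ)/def2-SVP in the gas phase, in electronic energy, above the complex of the two partners. Beside it stands a barrier of 27.1 kcal/mol at B3LYP-D3(BJ)/def2-SVP in the gas phase, in electronic energy, above the complex of the two partners. The blind forecast of 38.0 kcal/mol for the barrier in electronic energy above the complex of the two partners at B3LYP-D3(BJ)/def2-SVP in the gas phase lies 10.9 kcal/mol over the calculated value.

Do H4-C4 and O1-H1 part at separate moments? Along the path H4-C4 and O1-H1 change together. The blind forecast that the path would run in one stage holds: along the path the bonds change in one stage.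

Is O1-H1 trailing H1-O3 at the transition state? H1-O3 and O1-H1 are about equally far along at the transition state.

And H4, does it favour C4 or C5 there? At the transition state, H4-C4 and H4-C5 are about equally far along.

As to the sequence at H1, the blind forecast that H1-O3 would change before O1-H1 along the path stays open: the calculation does not settle it. On the place of the saddle, the blind forecast that the transition state would be central holds: at the transition state the four forming and breaking bonds stand, on average, at 49% of their change in bond order; under 40% counts as early and over 60% as late, so it is central; the per cent of the stretch measures something else, the place on the way.

What remains of H4-C4 and O1-H1 at the final point told here? Once 98% of the stretch of the path in which the bonds change lies behind, the electronic energy at B3LYP-D3(BJ)/def2-SVP in the gas phase has come to 7.4 kcal/mol above the complex of the two partners; H4-C5 measures 1.10 Å (bond order 0.88), H1-O3 measures 0.98 Å (0.77), H4-C4 measures 1.87 Å (0.05), O1-H1 measures 1.66 Å (0.10). The path goes on beyond the point at 98% of that stretch: the energy there is still 8.6 kcal/mol above the minimum at the product end of the path. The step comes to a reaction energy of -1.2 kcal/mol at B3LYP-D3(BJ)/def2-SVP in the gas phase, in electronic energy, between the minima at the two ends of the path.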